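In `C/[C:6](C[N:1](C)[C:2]#N)=[CH:3]\N>>C[C@@:6]1([C@H:3](N)[C:2]#N)C[N:1]1C`, the bonds to be made are C3-C2 and N1-C6, and the bond to be broken is N1-C2. What changes in this step is this: a carbon-carbon bond forms, a carbon-nitrogen bond forms, a carbon-nitrogen bond breaks and a carbon-carbon double bond becomes a single bond; the class of this step holds steps that start from one molecule, taken from two public data sets and computed anew, that share one pattern of such changes with it. In the steps of one class the same bonds change and the same ones share an atom; the members have at most 10 non-hydrogen atoms.

The reactant is a single open-chain molecule with a double bond between C6 and C3, drawn with a defined geometry. C3 carries one hydrogen and an amino group. C6 carries a methyl group and a methylene group, and that methylene group leads to N1. N1 has three carbon neighbours: the methylene carbon, a methyl carbon and C2, which is the carbon of a cyano group.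

The cyano group changes its seat from N1 to C3, and C6-C3 drops to a single bond. At the saddle point the reacting atoms N1, C2, C3 and C6 form a ring of four atoms.

New in the product is a three-membered ring made of N1, C6 and the methylene carbon. C6 now bears the methyl group and C3 outside that ring, and C3 bears the cyano group beside its amino group and hydrogen. Both C6 and C3 are drawn as stereocentres of defined configuration.

Both barriers are electronic energies in the gas phase, counted from the minimum at the reactant end of the path, on geometries from B3LYP-D3(BJ)/def2-SVP. The barrier of this step: 70.7 kcal/mol at B3LYP/def2-SVP; 69.6 kcal/mol at B3LYP-D3(BJ)/def2-SVP; the move, -1.1 kcal/mol. In its class, 182 steps computed alike, the same change comes to -0.7 kcal/mol in the median and to between -1.8 kcal/mol and +0.2 kcal/mol in eight of ten: this step lies inside that span. A median move of -0.7 kcal/mol is less than the scatter around it: the allowance counts for more than the median; what carries over to a next step computed alike is the barrier at B3LYP/def2-SVP plus the class's median, with an allowance of 1.1 kcal/mol, as an estimate of the barrier at B3LYP-D3(BJ)/def2-SVP: the sum lay that near in eight of ten or more of the steps counted. Taken as it is, this step's barrier at B3LYP/def2-SVP misses the one at B3LYP-D3(BJ)/def2-SVP by 1.1 kcal/mol; with the median added the sum reads 70.0 kcal/mol and misses by 0.4 kcal/mol: within the allowance. This step belongs to the 182 steps counted.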